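Which bonds have to be made and broken, and between which labelled atoms? Here is the step as drawn: `c1ccc([C:10]([CH:1]=[C:7]=[O:6])=[O:4])cc1.CCC[CH:5]=[O:9]>>CCC[C@H:5]1[O:4][C:10](c2ccccc2)=[CH:1][C:7](=[O:6])[O:9]1`. The step drawn here, read from left to right, is a [4+2] cycloaddition of an alpha-oxoketene with a carbonyl compound to a 1,3-dioxin-4-one.

On the left you have two molecules. The alpha-oxoketene `[O:6]=[C:7]=[CH:1][C:10](=[O:4])c1ccccc1` has a phenyl ring on C10, and O4 is doubly bonded to C10. C10 is joined to C1, which bears one hydrogen; C1 is doubly bonded to C7, and C7 is doubly bonded to O6. Its partner is the carbonyl compound `CCC[CH:5]=[O:9]`, butanal, where C5 carries a hydrogen and a propyl chain and is doubly bonded to O9. On the right you have one molecule, `CCC[C@@H]1OC(=O)C=C(c2ccccc2)O1`.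

What is new on the product side? Two bonds form: O4-C5 and C7-O9. And what is gone? No pair of atoms comes apart altogether; double bonds are what disappear. O4-C10 drops to a single bond, C1-C7 drops to a single bond, and C5-O9 drops to a single bond, while C10-C1 rises to a double bond.

How large is the ring you get? Count along the drawing and you find six ring atoms. Starting at C5, you meet O4, C10, C1, C7 and O9. What sits at those atoms now? C5 bears two ring oxygens, its hydrogen and its propyl chain, and it is drawn with a defined configuration. C10 bears the phenyl ring, C1 bears its hydrogen, and C7 bears O6 as a carbonyl oxygen.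

The geometries come from B3LYP-D3(BJ)/def2-SVP and stay the same at both levels; a reaction energy is the difference between the separate, relaxed molecules of the two sides; electronic energies in the gas phase are used throughout. For this step the calculation gives a reaction energy of -28.5 kcal/mol at B3LYP/def2-SVP and of -34.1 kcal/mol at B3LYP-D3(BJ)/def2-SVP: the reaction energy shifts by -5.6 kcal/mol. Among the 473 steps counted for this class, the shift has a median of -6.1 kcal/mol, eight of ten from -7.6 kcal/mol to -4.3 kcal/mol; this step, one of those counted, lies inside that span. For a further step of this class, its reaction energy at B3LYP/def2-SVP less 6.1 kcal/mol stands for the one at B3LYP-D3(BJ)/def2-SVP, allowing 1.8 kcal/mol (how far that span reaches from its median); such a margin covers the move from one level to the other and says nothing of the error left at the second. On this step: -28.5 kcal/mol less 6.1 kcal/mol gives -34.6 kcal/mol, against -34.1 kcal/mol at B3LYP-D3(BJ)/def2-SVP; the two values lie 0.5 kcal/mol apart, inside the margin.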